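`[CH2:6]=[S+:8][O-:4].C[C:1](C)=[CH:2]C(F)(F)F>>C[C:1]1(C)[CH2:6][S:8][O:4][C@@H:2]1C(F)(F)F`

`[CH2:6]=[S+:8][O-:4].C[C:1](C)=[CH:2]c1ncco1>>C[C:1]1(C)[CH2:6][S:8][O:4][C@@H:2]1c1ncco1`

Each of the two reactions drawn here, read from left to right, is a 1,3-dipolar cycloaddition of a sulfine (a thiocarbonyl oxide) to an alkene.

Both the trifluoromethyl member and the oxazol-2-yl member start from the same sulfine and the same alkene skeleton. The sulfine is a three-atom unit: methylene carbon C6 is double-bonded to sulfur S8, which bears a positive charge, and S8 is bonded to O4, which bears a negative charge. In each alkene, C1 carries two methyl groups and is double-bonded to C2, which carries one hydrogen and one other group. The bond changes as drawn are the same in the two members. Two new bonds form, C6-C1 and O4-C2, so the three atoms of the sulfine and the two alkene carbons close into a ring. C6-S8 drops to a single bond, and C1-C2 drops to a single bond. No bond is cut through as drawn: S8 stays attached to C6 and to O4. The one change is the other group on C2. In the trifluoromethyl member it is a carbon bearing three fluorines; in the oxazol-2-yl member it is a five-membered ring holding one oxygen and one nitrogen, joined through the carbon between those two atoms. Either way the group sits directly on C2, an atom that takes on a new bond. Each product is a saturated five-membered ring running C1, C6, S8, O4, C2, with the two methyl groups on C1 and the varied group on C2.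

For either member a barrier is the height above the separated molecules; no lower barrier is named where the two lie within 1.0 kcal/mol; no structure is optimised anew for either level: the geometries are those of B3LYP-D3(BJ)/def2-SVP; electronic energy and the gas phase apply to every barrier here. The trifluoromethyl member comes to a barrier of 23.3 kcal/mol at M06-2X/def2-TZVP, the oxazol-2-yl member to one of 19.7 kcal/mol: the oxazol-2-yl member has the lower barrier, by 3.6 kcal/mol. The trifluoromethyl member's barrier stands at 23.9 kcal/mol and the oxazol-2-yl member's at 20.6 kcal/mol at ωB97M-V/def2-TZVP, a gap of 3.3 kcal/mol with the oxazol-2-yl member as the lower. The change from M06-2X/def2-TZVP to ωB97M-V/def2-TZVP moves the trifluoromethyl member's barrier by +0.6 kcal/mol and the oxazol-2-yl member's by +0.9 kcal/mol; the oxazol-2-yl member's barrier less the trifluoromethyl member's makes a gap of -3.6 kcal/mol before the change and of -3.3 kcal/mol after, a move of 0.3 kcal/mol. Over 481 counted pairs, made of 378 reactions of this class, a single barrier moves by a median of 0.3 kcal/mol, the gap of a pair by a median of 0.2 kcal/mol, signs left aside; eight of ten gaps stay within 0.4 kcal/mol; counted over the 337 pairs whose gap is called at M06-2X/def2-TZVP: the same order at ωB97M-V/def2-TZVP in 320, the other order in none, too close to call in 17; the count takes in this pair too. With a further pair of the class in view, the estimate of the gap at ωB97M-V/def2-TZVP is the gap at M06-2X/def2-TZVP, to within 0.4 kcal/mol in eight cases of ten; against a gap's 0.2 kcal/mol, a barrier's own median move is 0.3 kcal/mol: more, but not twice as much; the 0.4 kcal/mol comes from the spread of the gaps' moves and says nothing of the error of either level. For this pair the gap's move is 0.3 kcal/mol: within the 0.4 kcal/mol that covers eight cases of ten; the pair's order holds: the oxazol-2-yl member has the lower barrier at M06-2X/def2-TZVP and at ωB97M-V/def2-TZVP.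

How often such an estimate holds was counted on some computed cases of the class; for further cases it may hold less often.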